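The bonds to be made in `C[C:8]#[CH:9].CC[S:2][OH:6]>>CC[S@@:2](/[CH:9]=[CH:8]/C)=[O:6]` are C8-H6 and C9-S2, and the bond to be broken is O6-H6: H6 passes from O6 to C8, and S2 attaches to C9. The two reactants are propyne and ethanesulfenic acid. In propyne, C9 is the terminal carbon and carries one hydrogen, C8 is the internal carbon and carries the methyl group, and a triple bond joins the two. In the acid, S2 carries an ethyl group and is singly bonded to O6, which carries H6. The product is a sulfoxide: C9 now bears S2 beside its own hydrogen, C8 bears the former H6 beside the methyl group, and C8-C9 is drawn as a double bond, with the methyl group and S2 on opposite sides of it. O6 is now a doubly bonded oxygen on S2, which is drawn as a stereocentre. 43 reactions that we have computed ourselves make up a card (the numbers of one class's reactions, counted together) of this reaction's class: each is, as drawn, a syn addition of a sulfenic acid to an alkyne over five centres, giving the vinyl sulfoxide; all of them pair a terminal alkyne with methanesulfenic acid or another sulfenic acid; the card takes, of each reaction, the path that forms the new stereogenic double bond in the (E) form. The card's reactions differ from one another in the group on the triple bond and the group on the sulfur of a sulfenic acid; in all else that is drawn they are alike. A barrier counts from the separated molecules; all energies are electronic, at ωB97M-V/def2-TZVP//B3LYP-D3(BJ)/def2-SVP in the gas phase. The card's median barrier is 14.5 kcal/mol, and eight of ten of its barriers lie between 9.9 kcal/mol and 17.8 kcal/mol. Estimating each member by the median of all the others gives a mean absolute error of 2.6 kcal/mol, and 42% of the members come out within two kcal/mol. Left out in its turn, this reaction is given 14.5 kcal/mol. The barrier that the calculation finds for this reaction is 17.1 kcal/mol. Of the card's barriers eight in ten fill a range, and this one lies inside it. Estimate and calculation lie 2.6 kcal/mol apart, the estimate too low; on the mean the card errs by 2.6 kcal/mol, so this miss is about as large. At the saddle point, C8-H6: between 1.41 Å and 1.57 Å in eight of ten of the card's reactions, 1.49 Å by the card's estimate, 1.46 Å in the calculation; C9-S2: between 2.28 Å and 2.38 Å in eight of ten of the card's reactions, 2.33 Å by the card's estimate, 2.34 Å in the calculation; O6-H6: between 1.09 Å and 1.19 Å in eight of ten of the card's reactions, 1.14 Å by the card's estimate, 1.16 Å in the calculation.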